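`C[C:7]([CH:9]=[CH2:6])=[CH2:8].N#C[C:5]#[CH:1]>>C[C:7]1=[CH:9][CH2:6][C:5](C#N)=[CH:1][CH2:8]1`

`CC(C)(C)[C:7]([CH:9]=[CH2:6])=[CH2:8].N#C[C:5]#[CH:1]>>CC(C)(C)[C:7]1=[CH:9][CH2:6][C:5](C#N)=[CH:1][CH2:8]1`

As drawn, from left to right, either reaction is a Diels-Alder reaction with an alkyne as the dienophile.

Same in both: the alkyne, with a hydrogen on C1 and a cyano group on C5, and a four-carbon diene chain running C8, C7, C9, C6, where C8 is double-bonded to C7 and C9 is double-bonded to C6. In both reactions C6-C5 forms and C8-C1 forms, two new bonds, and no bond breaks. C6-C9 drops to a single bond. C7-C8 drops to a single bond. C9-C7 rises to a double bond, and the triple bond C5-C1 becomes a double bond.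

The one change is the group on C7: the methyl member carries a methyl group there, the tert-butyl member a tert-butyl group. C7 is an inner carbon of the diene. It makes no new bond to the alkyne, but it is bonded directly to C8, which does, and C9 stands between it and C6. Each product is a six-membered ring of C8, C7, C9, C6, C5 and C1, with methylene carbons at C6 and C8, the cyano group on C5, and the member's own group on C7, the ring atom opposite C5.

The numbers compared are barriers at B3LYP-D3(BJ)/def2-SVP in the gas phase; the geometries come from B3LYP-D3(BJ)/def2-SVP for both kinds of energy, the harmonic frequencies from the same level; two barriers that lie 1.0 kcal/mol or less apart count as too close to call; the two barriers have the same kind of zero: the separated molecules; to get the zero-point-corrected energy, the harmonic vibrations' zero-point energy is added to the electronic energy.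

The methyl member comes to a barrier of 13.3 kcal/mol in electronic energy, the tert-butyl member to one of 10.3 kcal/mol; the gap is 3.0 kcal/mol, and the lower barrier is the tert-butyl member's.

In the zero-point-corrected energy the calculation gives 14.1 kcal/mol for the methyl member and 11.4 kcal/mol for the tert-butyl member, a gap of 2.7 kcal/mol with the tert-butyl member as the lower.

Going from electronic energy to the zero-point-corrected energy, the barrier of the methyl member moves by +0.8 kcal/mol, that of the tert-butyl member by +1.1 kcal/mol; taken as the tert-butyl member's barrier less the methyl member's, the gap is -3.0 kcal/mol in electronic energy and -2.7 kcal/mol in the zero-point-corrected energy, a move of 0.3 kcal/mol.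

For the 215 pairs counted in this class, which 239 reactions make up, by size, the median move is 1.1 kcal/mol for a barrier and 0.1 kcal/mol for a gap, and eight gaps of ten move by 0.2 kcal/mol or less; of the 138 pairs with a called gap in electronic energy the order is the same in the zero-point-corrected energy for 134, the other way round for none and too close to call for 4; the class's count takes in this pair too.

For a further pair of this class, the gap in the zero-point-corrected energy is usually found within 0.2 kcal/mol of the gap in electronic energy; against a gap's 0.1 kcal/mol, a barrier's own median move is 1.1 kcal/mol: twice as much or more; how true the harmonic treatment is lies outside these numbers.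

Worked on this pair: a move of 0.3 kcal/mol, beyond the allowance of 0.2 kcal/mol; the tert-butyl member has the lower barrier in electronic energy and in the zero-point-corrected energy alike: the order holds.

How often such an estimate holds was counted on some computed cases of the class; for further cases it may hold less often.

With the geometries unchanged, a better level, ωB97M-V/def2-TZVP, gives electronic barriers of 19.9 kcal/mol for the methyl member and 17.6 kcal/mol for the tert-butyl member.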